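`C[C@@:5]1(c2cccc([N+](=O)[O-])c2)[CH:4]=[CH:9][CH2:2]1>>C/[C:5](c1cccc([N+](=O)[O-])c1)=[CH:4]/[CH:9]=[CH2:2]`

`C[C@:5]1([N+](=O)[O-])[CH:4]=[CH:9][CH2:2]1>>C/[C:5]([N+](=O)[O-])=[CH:4]/[CH:9]=[CH2:2]`

Taken from left to right as drawn, the one reaction is an electrocyclic ring opening of a cyclobutene and so is the other.

One group is all that separates the two structures: C5 carries a 3-nitrophenyl group in the 3-nitrophenyl member and a nitro group in the nitro member. On the left-hand side of each reaction stands a cyclobutene, a four-membered ring of C5, C4, C9 and C2. C5 is the ring carbon bearing the methyl group and the varied group, C4 and C9 are the ring carbons joined by the double bond, and C2 is the ring methylene. On the right-hand side of each stands an open-chain diene, with C2 as its methylene end. In both members, C5-C2 breaks. C5-C4 rises to a double bond and C9-C2 rises to a double bond, neither of which the left-hand side has. C4-C9 drops to a single bond. The changed group sits directly on C5, an atom whose bonds change, on both sides of each reaction. In the nitro member, the nitrogen of the group is bonded to C5. In the 3-nitrophenyl member, a benzene ring carbon is bonded to C5, and the nitro on that ring stands two ring bonds from that carbon.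

Reaction energies are ranked with their signs, the more negative being the lower, and not ranked at 1.0 kcal/mol or less apart; either member's reaction energy is a difference between the reactant and the product, each at its lowest located minimum: right-hand side less left-hand side; the level B3LYP-D3(BJ)/def2-SVP and the gas phase are common to the four reaction energies; reactants and products keep the structures optimised at B3LYP-D3(BJ)/def2-SVP, where their harmonic frequencies are computed as well; in the free energies the temperature is 298.15 K and each molecule is an ideal gas at 1 atm.

For the reaction energy in electronic energy the calculation returns -15.0 kcal/mol for the 3-nitrophenyl member and -11.2 kcal/mol for the nitro member; the 3-nitrophenyl member's reaction energy is the lower of the two, by 3.8 kcal/mol.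

The reaction energies in free energy are -16.9 kcal/mol (the 3-nitrophenyl member) and -12.8 kcal/mol (the nitro member), so that the 3-nitrophenyl member lies 4.1 kcal/mol lower.

Run the nitro member's reaction forwards and the 3-nitrophenyl member's backwards, on paper: the energy of that exchange is the nitro member's reaction energy less the 3-nitrophenyl member's.

On going from electronic energy to free energy the reaction energy of the 3-nitrophenyl member shifts by -1.9 kcal/mol, the one of the nitro member by -1.6 kcal/mol; the difference between the two changes by 0.3 kcal/mol, from +3.8 kcal/mol to +4.1 kcal/mol.

For 177 pairs from 120 reactions of the class, the median sizes are 1.2 kcal/mol for the shift of a reaction energy and 0.4 kcal/mol for the change of a difference; in eight pairs out of ten the change stays at 0.7 kcal/mol or less; a lower member can be named in electronic energy in 114 pairs: in free energy the same member is lower in 108, the other in none, and the call is too close in 6; this pair was itself counted.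

In the case of one more pair from this class, the difference in electronic energy is kept as the estimate in free energy, with 0.7 kcal/mol either way covering eight cases out of ten; in 108 of the 114 ranked pairs the lower member stays the same; for a single reaction energy the median shift is 1.2 kcal/mol, two times the difference's 0.4 kcal/mol or more; agreement between the two settings is counted; the accuracy of the harmonic treatment is a separate matter.

This pair: a change of 0.3 kcal/mol in the difference, within the 0.7 kcal/mol that covers eight pairs in ten; the 3-nitrophenyl member stays the lower member, in electronic energy and in free energy.

How often such an estimate holds was counted on some computed cases of the class; for further cases it may hold less often.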